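I start at the reactant end of the path. Two separate molecules stand there, `C[N-][N+]#CC(F)(F)F` and `O=[N+]([O-])C1=CCCC1`, and every bond is as drawn. The step as a whole, with labels on the reacting atoms, is `C[N-:8][N+:6]#[C:4]C(F)(F)F.O=[N+]([O-])[C:2]1=[CH:3]CCC1>>C[N:8]1[N:6]=[C:4](C(F)(F)F)[C@:2]2([N+](=O)[O-])CCC[C@H:3]12`. The step drawn here, read from left to right, is a 1,3-dipolar cycloaddition of a nitrile imine to an alkene.

I take the left molecule. A methyl group stands on N8, and N8 carries the negative charge. N6 carries the positive charge. N6 is joined to C4 by a triple bond, and C4 bears the trifluoromethyl group. Now the right molecule. It is a ring of five carbon atoms. C2 bears the nitro group, and C2 is joined to C3 by a double bond. The other three ring atoms are methylene groups.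

Now the product side. N8, N6, C4, C2 and C3 make a new ring of five atoms. That ring shares C2 and C3 with the carbon ring. I count the drawn changes. C4-C2 forms. N8-C3 forms. So two bonds form, and none breaks. C2-C3 drops to a single bond. C4-N6 is triple on the left and double on the right. The formal charges on N8 and N6 are gone on the right. That settles the drawing. Now I need the calculation.

Before any number, I fix the setting, unless another is named: electronic energy, B3LYP-D3(BJ)/def2-SVP, the gas phase, with a barrier measured from the complex of the two partners. By bond order is meant the Wiberg bond order in the IAO basis, by charge the IAO charge.

The atoms to look at are C4 with C2 and N8 with C3. 26% into the stretch of the path in which the bonds change, the electronic energy at B3LYP-D3(BJ)/def2-SVP in the gas phase stands at 6.3 kcal/mol above the complex of the two partners; C4-C2 is 2.44 Å long (bond order 0.16), N8-C3 is 2.38 Å long (0.18).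

Where does the transition state lie? Early or late is judged here by the bond orders: on average the two forming bonds have come 21% of their way at the transition state (early under 40%, late over 60%), which makes it early; the place on the way, in per cent of the stretch, is a second measure. On that second measure, 31% of the stretch of the path in which the bonds change lies before the transition state.

How high is it? The calculation finds a barrier that comes to 6.5 kcal/mol above the complex of the two partners, in electronic energy at B3LYP-D3(BJ)/def2-SVP in the gas phase. Beside it stands a barrier that comes to 9.0 kcal/mol above the complex of the two partners, in electronic energy at ωB97M-V/def2-TZVP//B3LYP-D3(BJ)/def2-SVP in the gas phase.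

Which of the two new bonds has come further at the transition state? N8-C3 and C4-C2 are about equally far along at the transition state.

And along the whole stretch, do C4-C2 and N8-C3 change together or one after the other? Along the path N8-C3 and C4-C2 change together.

At which place in the stretch does each bond reach the middle of its change? C4-C2 reaches half of its change at 55% of the stretch of the path in which the bonds change, and N8-C3 reaches half of its change at 53% of that stretch.

Again C4-C2 and N8-C3 are the bonds to look at. 49% into the stretch of the path in which the bonds change, the electronic energy at B3LYP-D3(BJ)/def2-SVP in the gas phase stands at 3.1 kcal/mol above the complex of the two partners; C4-C2 is 2.18 Å long (bond order 0.42), N8-C3 is 2.13 Å long (0.44).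

The point at 49% of that stretch is not the path's end: its energy stands 65.6 kcal/mol above the minimum at the product end of the path. The step has a reaction energy that comes to -62.5 kcal/mol between the minima at the two ends of the path, in electronic energy at B3LYP-D3(BJ)/def2-SVP in the gas phase.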